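In `C[N+:8](C)([CH2:7][CH:2]=[CH2:5])[O-:9]>>C[N:8](C)[O:9][CH2:5][CH:2]=[CH2:7]`, C5-O9 forms and C7-N8 breaks. As drawn, from left to right, this step is a [2,3]-Meisenheimer rearrangement of an allylic amine oxide. The reactant is an overall neutral molecule with two formal charges: N8 carries the positive one and O9, bonded to it, the negative one. Besides O9, N8 bears two methyl groups and the allyl chain, attached through its methylene carbon C7. In that chain C7 is bonded to C2, a carbon with one hydrogen, and C2 is joined by the double bond to the terminal methylene carbon C5. C5-C2 drops to a single bond and C2-C7 rises to a double bond. In the product O9 bears the allyl chain at C5, C7 is the terminal methylene carbon, and N8 and O9 carry no formal charge. Barriers are told in electronic energy, at B3LYP-D3(BJ)/def2-SVP; nothing was optimised in a solvent model: the gas-phase geometries are kept, and the energy in such a model is computed on them as they are; as its zero a barrier has the reactant at its lowest located minimum. This step's barrier is 12.3 kcal/mol in the gas phase and 17.9 kcal/mol in a conductor-like polarizable continuum model of acetonitrile; that makes a shift of +5.6 kcal/mol. Looking at all 45 counted steps of this class, the median shift of the barrier is +4.3 kcal/mol; eight of ten lie between +2.0 kcal/mol and +5.6 kcal/mol; this step belongs to those counted and lies at the upper edge of that span. As for a further step of this class, add 4.3 kcal/mol to the value in the gas phase, and the result estimates that step's barrier in the conductor-like model of acetonitrile, the margin being 2.3 kcal/mol, the span's greatest distance from the median; the margin speaks of the shift alone and leaves open whether the continuum model is right; the margin of this class is larger than half of its median shift (2.3 kcal/mol against 4.3 kcal/mol): in eight of ten counted steps the barrier shifts the same way, by +2.0 kcal/mol at one end and +5.6 kcal/mol at the other. Carried out on this step, the rule gives 12.3 kcal/mol plus 4.3 kcal/mol, that is 16.6 kcal/mol; computed in the conductor-like model of acetonitrile, the barrier is 17.9 kcal/mol; the two lie 1.3 kcal/mol apart, inside the margin; with nothing added the gap would be 5.6 kcal/mol. B3LYP-D3(BJ)/def2-SVP puts this step's gas-phase barrier too low: on the same geometries ωB97M-V/def2-TZVP gives 23.4 kcal/mol.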